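`[CH:4]#[N+:2][S-:3].CCO[CH:8]=[C:7](C)C>>CCO[C@@H:8]1[S:3][N:2]=[CH:4][C:7]1(C)C`

`[CH:4]#[N+:2][S-:3].C[C:7](C)=[CH:8]CC#N>>C[C:7]1(C)[CH:4]=[N:2][S:3][C@@H:8]1CC#N`

The pair shown is made of two reactions of a single class: from left to right as drawn, a 1,3-dipolar cycloaddition of a nitrile sulfide to an alkene each time.

Swap one group on C8 and you get from one reaction to the other: the ethoxy member carries an ethoxy group there, the cyanomethyl member a cyanomethyl group. On the left-hand side of each stand two molecules: the nitrile sulfide, a three-atom chain C4, N2, S3 with a plus charge on N2 and a minus charge on S3, and an alkene with its double bond between C7 and C8, two methyl groups on C7, and a hydrogen and the changed group on C8. The right-hand side of each is one molecule with a five-membered ring. Two bonds form, C4-C7 and S3-C8. The C7-C8 bond drops to a single bond, C4-N2 is drawn triple on the left and double on the right, and the charges on N2 and S3 are gone. The changed group sits on an atom whose bonds change: C8 is an alkene carbon on the left and a ring carbon bonded to S3 on the right. In the ethoxy member the group's oxygen is bonded straight to C8; in the cyanomethyl member a methylene carbon is bonded to C8, and the cyano group stands one atom further off.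

Either member's reaction energy is a difference between the separate, relaxed molecules of the two sides: right-hand side less left-hand side; gas phase and electronic energy are common to the four reaction energies; reactants and products keep the structures optimised at B3LYP-D3(BJ)/def2-SVP, at whichever level their energy is computed; which member has the lower, that is the more negative, reaction energy is said only for differences above 1.0 kcal/mol.

At B3LYP/def2-SVP the ethoxy member shows a reaction energy of -36.5 kcal/mol, the cyanomethyl member one of -35.0 kcal/mol; the two differ by 1.5 kcal/mol, with the ethoxy member the lower.

The ethoxy member has a reaction energy of -44.8 kcal/mol at B3LYP-D3(BJ)/def2-SVP, the cyanomethyl member one of -44.7 kcal/mol: a difference of 0.1 kcal/mol, too close to call.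

Run the cyanomethyl member's reaction forwards and the ethoxy member's backwards, on paper: the energy of that exchange is the cyanomethyl member's reaction energy less the ethoxy member's.

On going from B3LYP/def2-SVP to B3LYP-D3(BJ)/def2-SVP the reaction energy of the ethoxy member shifts by -8.3 kcal/mol, the one of the cyanomethyl member by -9.7 kcal/mol; that takes the difference from +1.5 kcal/mol to +0.1 kcal/mol: a change of 1.4 kcal/mol.

The count for this class covers 1,131 pairs built from 621 reactions: a pair's difference changes by a median of 0.9 kcal/mol, against 10.1 kcal/mol for a reaction energy alone, both as sizes; in eight pairs out of ten the change is 1.9 kcal/mol or less; a lower member is named at B3LYP/def2-SVP in 879 pairs; at B3LYP-D3(BJ)/def2-SVP that member stays lower in 792, gives way in 6, and the call is too close in 81; this pair was itself counted.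

In the case of one more pair from this class, estimate the difference at B3LYP-D3(BJ)/def2-SVP by the one at B3LYP/def2-SVP; eight times out of ten the two lie within 1.9 kcal/mol; in 792 of the 879 ranked pairs the lower member stays the same; the 0.9 kcal/mol of a difference compares with 10.1 kcal/mol for a reaction energy on its own: at least double; agreement between the two settings is counted; the accuracy of either level is a separate matter.

Carried over unchanged, this pair's difference would be off by 1.4 kcal/mol, within the 1.9 kcal/mol allowed; the ethoxy member lies lower at B3LYP/def2-SVP, while at B3LYP-D3(BJ)/def2-SVP no lower member can be named.

How often such an estimate holds was counted on some computed cases of the class; for further cases it may hold less often.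

On the same geometries the more reliable ωB97M-V/def2-TZVP gives reaction energies of -52.9 kcal/mol for the ethoxy member and -52.1 kcal/mol for the cyanomethyl member.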